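Which step from one kind of energy to the next separates the barriers of the two reactions drawn below?

Drawn with labels on the reacting atoms, the first reaction is `[H]/N=C(C#C)/C=[CH:1]\[C:11](=O)[NH2:4]>>O=[C:11]=[NH:4].[H]/N=C(\C#C)C=[CH2:1]`, and the second reaction is `C[C@@H:6]([CH:2]=O)[C@@H:3](N)[CH3:12]>>C/[CH:6]=[CH:3]/N.O=[CH:2][CH3:12]`.

Take the first reaction. One neutral molecule goes in: an open chain with a primary amide at one end and an imine at the other. The amide carbon C11 bears the carbonyl oxygen and the nitrogen N4, and N4 carries two hydrogens, one of them the named H4. On its other side C11 is bonded to C1, one carbon of an alkene. The second alkene carbon leads on to the imine carbon, which also bears an ethynyl group and is double-bonded to a nitrogen with one hydrogen on it. The molecule carries an alkene, an imine and an alkyne beside the amide carbonyl.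

Four bonds change in the same step, and all four lie at the amide end of the molecule. The C1-H4 bond forms, which puts H4 on the alkene carbon. N4-H4 breaks, and the nitrogen keeps its one remaining hydrogen. C11-C1 breaks, which cuts the whole amide group away from the chain. C11-N4 rises to a double bond. One bond thus forms, two break and one changes its order. At the saddle point the reacting atoms C1, C11, N4 and H4 form a ring of four atoms.

Two molecules come out. One is isocyanic acid, in which C11 has a double bond to its oxygen and a double bond to N4. The other is the chain stripped of its amide group: C1 is now a terminal methylene carbon, with the former H4 in the place where C11 stood. The imine, the ethynyl group and the alkene stay as they were drawn, and the carbonyl oxygen stays on C11. What is new at the end is a second double bond at C11, a new bond from carbon to hydrogen at C1, and a second molecule.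

All barriers here stand at ωB97M-V/def2-TZVP on geometries from B3LYP-D3(BJ)/def2-SVP in the gas phase; each barrier is counted from the minimum at the reactant end of the path. Temperature 298.15 K; zero-point and thermal terms from a frequency calculation at B3LYP-D3(BJ)/def2-SVP. The barrier of the first reaction, kind by kind, in kcal/mol: 78.8 (electronic energy), 74.1 (with zero-point energy), 74.0 (enthalpy), 74.4 (free energy, harmonic, 1 atm), 74.2 (free energy, low modes after Grimme, 1 M).

The second reaction begins from one neutral molecule as well, an amino aldehyde with an open chain of four carbons. The aldehyde carbon C2 is bonded to C6, which bears a methyl group and a hydrogen. C6 is bonded to C3, which bears an amino group, a hydrogen and the methyl carbon C12. Both C3 and C6 are stereocentres as drawn, and the aldehyde is the one multiple bond in the molecule.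

Here too four bonds change in the same step. The C12-C2 bond forms, which puts the methyl group on the aldehyde carbon. C3-C12 breaks, which takes that methyl group off the carbon with the amino group. C6-C2 breaks, which cuts the aldehyde carbon away from the chain. C3-C6 rises to a double bond. At the saddle point the reacting atoms C2, C3, C6 and C12 form a ring of four atoms.

Two molecules come out again. One is acetaldehyde: C2 keeps its oxygen and its hydrogen and now carries C12 as its methyl group. The other is an enamine, with the amino group on C3, the remaining methyl group on C6 and a double bond between C3 and C6. Both stereocentres are gone. Every hydrogen of the reactant stays on the atom that bore it.

The second reaction's barrier in kcal/mol: electronic energy 74.0; with zero-point energy 71.5; enthalpy 71.4; free energy (harmonic, 1 atm) 71.9; free energy (low modes after Grimme, 1 M) 71.8.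

Each of the two drawings has one molecule on the left of its arrow. A move of the standard state from 1 atm to 1 M changes neither free-energy barrier: one species goes in and one saddle point comes out in each reaction. Apart from the standard state, the last step moves the first reaction's barrier by -0.2 and the second's by -0.1 kcal/mol: the low modes' treatment after Grimme.

Placed next to each other, the two drawings have a common form. Each cuts one neutral molecule into two neutral molecules, each breaks a carbon-carbon bond at a carbonyl carbon, and each moves one atom to a new partner. They part in what moves and where it lands. In the first reaction a hydrogen moves from a nitrogen to a carbon next to the carbonyl carbon. In the second reaction a methyl group moves from a chain carbon to the carbonyl carbon itself. The new double bond of the first reaction stands at the carbonyl carbon, and that of the second reaction stands between two carbons of the chain. The ring of the first reaction is made of a hydrogen, a nitrogen and two carbons; the ring of the second reaction is made of four carbons. An alkene, an imine and an alkyne stand on the amide chain, and the amino aldehyde has its carbonyl as sole multiple bond.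

With the amide on one side and the amino aldehyde on the other, in the first reaction a hydrogen is among the atoms whose bonds form or break, in the second reaction none is; both start from one molecule and end as more than one; the two are paired because their electronic barriers lie within 5.0 kcal/mol, their heavy atoms within three, they share no molecule and are not of one class. In electronic energy the first reaction's barrier is the higher by 4.8 kcal/mol, in free energy (low modes after Grimme, 1 M) by 2.4 kcal/mol: the gap has shrunk by 2.4 kcal/mol. Zero-point energy gives -2.2, the step to enthalpy 0.0, the step to free energy -0.1 and the last step -0.1 kcal/mol to the first reaction's barrier less the second's: in sum -2.4 kcal/mol, from +4.8 kcal/mol in electronic energy to +2.4 kcal/mol in free energy (low modes after Grimme, 1 M); a plus raises the first reaction's barrier against the second's. The largest of the four parts is that of zero-point energy; in 81 of every 100 pairs of this kind (a hydrogen at the changing bonds in one reaction alone; both from one molecule to more than one) drawn as this one is, computed alike, in which one step leads at all, the same step leads. Adding zero-point energy moves the first reaction's barrier by -4.7 and the second reaction's by -2.5 kcal/mol: the first reaction's step is the lower by 2.2 kcal/mol.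

N4-H4 sits on the amide nitrogen, at the amide end of the chain, in the reactant as drawn. In the calculation, the first reaction has six modes above 2,500 cm-1 in the reactant and five at the saddle point; the second has eleven and eleven; in both the first count equals the number of bonds to hydrogen atoms; N4-H4, the one bond to hydrogen that breaks in the first reaction, stands beside one such mode that is missing at its saddle point; the second reaction has no bond to hydrogen that breaks and keeps every such mode. Sorted into stretches of bonds to hydrogen and everything else, the modes above 2,500 cm-1 move the first reaction's barrier by -5.6 and the second's by +0.6 kcal/mol: the first reaction's part is the lower by 6.2 kcal/mol; all other modes together move the first's by +0.9 and the second's by -3.1 kcal/mol. For the amide and the amino aldehyde as drawn, the zero-point step is the lower where a hydrogen is among the atoms whose bonds form or break, as in 82 of 100 pairs of this kind; here every pair of the kind is counted, whichever step leads, and only the two zero-point steps are compared. The modes above 2,500 cm-1 are the stretches of the bonds to hydrogen; in the first reaction the hydrogen whose bond breaks has no such stretch at the saddle point, and that stretch's zero-point energy comes off the barrier; of the 6.2 kcal/mol that the modes above 2,500 cm-1 put between the two zero-point steps, all other modes together take back 4.0 kcal/mol.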